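Which bonds change when this chlorinated cyclobutenone with a furyl ring opens, and how do I read its barrier?

Let us begin with what sits at each reacting atom in `O=[C:7]1[CH:8]=[C:5](Cl)[C@H:9]1c1ccco1>>O=[C:7]=[CH:8]/[C:5](Cl)=[CH:9]\c1ccco1`. C9 carries one hydrogen and a furyl ring, joined through the furan carbon next to the furan oxygen. C5, its ring neighbour, carries chlorine. C8 carries one hydrogen, and C7 is the carbonyl carbon, carrying the oxygen. The step drawn here, read from left to right, is an electrocyclic ring opening of a cyclobutenone to a vinylketene.

Now take the left-hand structure slowly. Its ring has four atoms, in the sequence C7, C8, C5, C9, and C9 closes back onto C7. The one double bond inside this ring is C8-C5. C9 is the one ring carbon with four single bonds, and it is a stereocentre as drawn. C5 and C7 stand across the ring from each other and share no bond.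

One bond breaks: C7-C9, the link between the carbonyl carbon and the carbon bearing the furyl ring. With that the ring is gone. No bond forms between atoms that were apart in the reactant; the other three ring bonds stay as connections and change their order. C7-C8 rises to a double bond. C5-C9 rises to a double bond. C8-C5 drops to a single bond.

The carbon-oxygen double bond, the carbon-chlorine bond and the furan ring stay as they are in the drawing, and no hydrogen moves from one atom to another.

The product is an open chain with a ketene end: C7 now bears two double bonds, one to oxygen and one to C8, while C9 has stopped being a stereocentre and is joined by a double bond to the chlorine-bearing C5.

Counted from the minimum at the reactant end of the path; in this class one molecule passes through the saddle point; all at B3LYP-D3(BJ)/def2-SVP, geometries and harmonic frequencies too, as an ideal gas at 298.15 K and 1 atm. From electronic to Gibbs free energy a barrier adds three changes: zero-point energy, thermal enthalpy, and entropy times minus the temperature. The barrier goes from 22.4 kcal/mol in electronic energy to 20.8 kcal/mol in free energy: by -1.6 kcal/mol. 96 reactions of the class are counted: their median correction is -1.4 kcal/mol, and four of five run from -2.0 kcal/mol to -1.0 kcal/mol; here it lies inside that range. For a further reaction of the class: its electronic barrier less 1.4 kcal/mol, margin 0.6 kcal/mol: enough in at least four of five counted reactions. Here: 22.4 kcal/mol less 1.4 kcal/mol leaves 21.0 kcal/mol, against 20.8 kcal/mol computed: 0.2 kcal/mol apart, inside the margin.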